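Bonds to make and bonds to break, by atom label, start from this drawing: `[BH3-:7][NH3+:5].C/[CH:1]=[N:6]/C>>[BH2:7][NH2:5].C[CH2:1][NH:6]C`. The step drawn here, read from left to right, is a transfer of two hydrogens from an amine borane to an imine. H5-N6 and H7-C1 have to be made, H5-N5 and B7-H7 have to be broken. The amine borane `[BH3-:7][NH3+:5]` has boron B7 joined to nitrogen N5, with a formal minus charge on B7 and a formal plus charge on N5; each of the two atoms carries three hydrogens. The imine `C/[CH:1]=[N:6]/C` has C1 double-bonded to N6, with a methyl group and a hydrogen on C1 and a methyl group on N6. C1-N6 drops to a single bond. The products are `[BH2:7][NH2:5]`, with two hydrogens left on each of B7 and N5 and neither formal charge, and the secondary amine `C[CH2:1][NH:6]C`, where N6 bears the former H5, a methyl group and an ethyl group built on C1. The zero of every barrier is the separated molecules; nothing was optimised in a solvent model: the gas-phase geometries are kept, and the energy in such a model is computed on them as they are; barriers are told in electronic energy, at B3LYP-D3(BJ)/def2-SVP. This step's barrier is 5.2 kcal/mol in the gas phase and 10.7 kcal/mol in a conductor-like polarizable continuum model of toluene: the change of medium shifts the barrier by +5.5 kcal/mol. With 117 steps of this class counted, a median shift of +5.2 kcal/mol is found, and a span of +3.7 kcal/mol to +6.1 kcal/mol for eight of ten; this step, itself counted, lies within that span. Turning to a further step of this class, to get the barrier in the conductor-like model of toluene, add 5.2 kcal/mol to the one in the gas phase, plus or minus 1.5 kcal/mol, the farthest that the span runs from its median; the margin tells how well the one medium's barrier can stand in for the other's, nothing on the continuum model's accuracy. For the step at hand, 5.2 kcal/mol plus 5.2 kcal/mol gives 10.4 kcal/mol; the calculation in the conductor-like model of toluene gives 10.7 kcal/mol; the gap, 0.3 kcal/mol, lies inside the margin; the barrier in the gas phase, left as it is, lies 5.5 kcal/mol from the value computed in the conductor-like model of toluene. B3LYP-D3(BJ)/def2-SVP puts this step's gas-phase barrier too low: on the same geometries ωB97M-V/def2-TZVP gives 12.7 kcal/mol.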